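Note to self, the step as drawn: `[CH2:7]=[O+:4][O-:1].C[C:3](c1ccc(F)cc1)=[CH2:5]>>C[C@:3]1(c2ccc(F)cc2)[O:1][O:4][CH2:7][CH2:5]1`. The forecaster thought of a concerted but uneven ring closure on seeing these structures. The step drawn here, read from left to right, is a 1,3-dipolar cycloaddition of a carbonyl oxide to an alkene. Partner A is `[CH2:7]=[O+:4][O-:1]`, which bears O1, O4 and C7, and partner B is `[CH2:5]=[C:3](C)c1ccc(F)cc1`, which bears C3 and C5.

Reading the drawing: C3 carries the methyl group and the fluorinated aryl ring, and C5 is the terminal methylene end of the alkene. In the dipole, C7 is the carbon end, O4 the middle atom and O1 the terminal oxygen. C7-C5 and O1-C3 are the two bonds that form. The product holds a five-membered ring with an oxygen-oxygen bond in it.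

The forecaster expected the electron density of the alkene to sit on C5. It expected the aryl ring to carry any positive charge arriving at C3. The forecaster reasoned that the electrophilic carbon C7 would reach for C5 first, with the carbon-carbon contact the closer of the two. It reasoned that the methyl and aryl groups on C3 would keep O1 further out, so that the O1-C3 distance would be considerably the longer one. The forecaster thought of the dipole as highly reactive and of the alkene as electron rich. It expected a strongly exothermic closure and a transition state sitting early on the path, with long forming bonds. The forecaster argued that the complex of the partners would give up some of its stabilisation on the way up, and that the barrier from it should still be small.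

Now to the calculation, energies first. Unless something else is named, an energy here is an electronic energy with zero-point energy at M06-2X/def2-TZVP on geometries from B3LYP-D3(BJ)/def2-SVP in the gas phase, and a barrier is counted from the complex of the two partners. For the whole step the calculation gives a -59.0 kcal/mol reaction energy in electronic energy with zero-point energy between the minima at the two ends of the path at M06-2X/def2-TZVP//B3LYP-D3(BJ)/def2-SVP in the gas phase. The saddle point of this step has a single imaginary frequency of 153i cm-1. The climb to it comes out as a 3.4 kcal/mol barrier in electronic energy with zero-point energy above the complex of the two partners at M06-2X/def2-TZVP//B3LYP-D3(BJ)/def2-SVP in the gas phase. The blind forecast of 4.5 kcal/mol for the barrier in electronic energy with zero-point energy above the complex of the two partners at M06-2X/def2-TZVP//B3LYP-D3(BJ)/def2-SVP in the gas phase was 1.1 kcal/mol too high, which counts as a hit.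

Next, the geometry at that saddle point. The optimised structure has a C7-C5 distance of 2.44 Å at the transition state. The forecast of 2.25 Å for C7-C5 was 0.19 Å too short. For the other forming bond the structure has an O1-C3 distance of 2.65 Å. The forecast of 2.55 Å for O1-C3 was 0.10 Å too short, which counts as a hit. In the product the same two bonds stand at a C7-C5 distance of 1.53 Å at the product end of the path and an O1-C3 distance of 1.44 Å. Motion along the path is worth a look too: of the stretching of the two forming bonds in the imaginary mode, C7-C5 makes up 70%.

Then the electronic side, where one convention applies: the bond orders are of Wiberg's kind, in the IAO basis and the charges are IAO charges, at B3LYP-D3(BJ)/def2-SVP. Between the two molecules, partner A has taken up 0.08 e of charge at the transition state, and partner B has given up 0.08 e of charge at the transition state. On the cost of reshaping them, the electronic distortion energy of partner A at B3LYP-D3(BJ)/def2-SVP in the gas phase, 2.6 kcal/mol, and that of partner B, 2.5 kcal/mol, are about the same. Set against that cost is an electronic interaction energy of -12.6 kcal/mol between the two distorted partners at the transition state at B3LYP-D3(BJ)/def2-SVP in the gas phase.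

Last question: where on the path does this saddle point stand? Inside the partners, the computed structure has a bond order of 1.46 for C7-O4 at the transition state and a bond order of 1.69 for C5-C3. The forming bonds show a bond order of 0.20 for C7-C5 and a bond order of 0.11 for O1-C3. C7-C5 has made 19% of its change in bond order, and O1-C3 has made 11% of its change in bond order. On average the two forming bonds stand at 15% of their change in bond order. The blind forecast that the transition state would be early holds: this is an early transition state.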